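Student: What becomes of this ring with its four nitrogens and this methoxy alkyne when they react, and how high is the barrier?

Tutor: Let us start with what the drawing shows. In `Clc1ccccc1-[c:7]1[n:10][n:6][cH:3][n:2][n:8]1` the chlorophenyl group sits on C7, which stands between N8 and N10, and a hydrogen sits on C3, which stands between N2 and N6. That ring has six atoms, four of them nitrogen. In `CO[C:5]#[CH:1]` the methoxy group sits on C5 and a hydrogen sits on C1. The whole change is drawn as `Clc1ccccc1-[c:7]1[n:10][n:6][cH:3][n:2][n:8]1.CO[C:5]#[CH:1]>>CO[C:5]1=[CH:1][C@:7]2(c3ccccc3Cl)[N:10]=[N:6][C@H:3]1[N:2]=[N:8]2`. Two new bonds form, C7-C1 and C3-C5. As drawn, N10-N6 rises to a double bond, and so does N8-N2, while C5-C1 drops from a triple to a double bond and C7-N8, C7-N10, C3-N2 and C3-N6 go from aromatic to single bonds.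

As drawn, from left to right, this step is a Diels-Alder reaction of an azine with an alkyne.

Before any numbers, take the reasoning from the structures alone. The forecaster reasoned that the four nitrogens would pull density out of the ring and leave it a good acceptor. It reasoned that the methoxy group on C5 would push density toward C1, which would then be the nucleophilic end of the alkyne. The forecaster concluded that C7-C1 would change before C3-C5. It judged that the stiff triple bond would work against the reaction, and that the methoxy group and the acceptor ring would bring the barrier back down. The transition state was expected to be central, and the path should run in a single stage with no intermediate.

Now to the calculation: energies are given in electronic energy at B3LYP-D3(BJ)/def2-SVP in the gas phase and a barrier is counted from the complex of the two partners, unless something else is named. Bond orders are Wiberg bond orders in the IAO basis.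

Watch C7-C1 and C3-C5 on the way up: once 25% of the stretch of the path in which the bonds change lies behind, the electronic energy at B3LYP-D3(BJ)/def2-SVP in the gas phase has come to 16.9 kcal/mol above the complex of the two partners; C7-C1 measures 2.26 Å (bond order 0.20), C3-C5 measures 2.42 Å (0.13).

Where does the transition state lie? The transition state comes at 40% of the stretch of the path in which the bonds change. The blind forecast that the transition state would be central does not hold: the two forming bonds have made 31% of their change in bond order at the transition state, on average: by that measure (under 40% early, over 60% late) it is early; where it lies on the way, in per cent of the stretch, is another measure.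

Do C7-C1 and C3-C5 change together or one after the other? C7-C1 has made half of its change by 49% of the stretch of the path in which the bonds change. C3-C5 has made half of its change by 60% of that stretch. The blind forecast that C7-C1 would change before C3-C5 along the path has the numbers leaning its way: they put C7-C1 ahead, though not by enough on every measure for a firm call.

How high is the barrier, then? The calculation gives a barrier of 21.6 kcal/mol at ωB97M-V/def2-TZVP//B3LYP-D3(BJ)/def2-SVP in the gas phase, in electronic energy, above the complex of the two partners. Beside it stands a barrier of 19.8 kcal/mol at B3LYP-D3(BJ)/def2-SVP in the gas phase, in electronic energy, above the complex of the two partners. The blind forecast of 20.0 kcal/mol for the barrier in electronic energy above the complex of the two partners at B3LYP-D3(BJ)/def2-SVP in the gas phase lies 0.2 kcal/mol over the calculated value and counts as a hit.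

As for the shape of the path, the blind forecast that the path would run in one stage holds: the path has a single stage.

Return now to C7-C1 and C3-C5 on the far side of the transition state: once 73% of the stretch of the path in which the bonds change lies behind, the electronic energy at B3LYP-D3(BJ)/def2-SVP in the gas phase has come to 1.9 kcal/mol below the complex of the two partners; C7-C1 measures 1.75 Å (bond order 0.82), C3-C5 measures 1.89 Å (0.67).

The point at 73% of that stretch is not the path's end: its energy stands 33.3 kcal/mol above the minimum at the product end of the path. The step has a -35.2 kcal/mol reaction energy at B3LYP-D3(BJ)/def2-SVP in the gas phase, in electronic energy, between the minima at the two ends of the path.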